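In the ylide `C/[N+:7]([CH2-:4])=[CH:3]/[C:8](C)=O`, N7 carries a methyl group and is drawn with the positive formal charge, C4 is a bare methylene end with the negative one, and C3 bears the acetyl group through C8. In propene, `C[CH:1]=[CH2:9]`, C1 bears the methyl group and C9 is the terminal methylene. The reaction as drawn is `C/[N+:7]([CH2-:4])=[CH:3]/[C:8](C)=O.C[CH:1]=[CH2:9]>>C[N:7]1[CH2:4][CH2:9][C@H:1](C)[C@H:3]1[C:8](C)=O`. The step drawn here, read from left to right, is a 1,3-dipolar cycloaddition of an azomethine ylide to an alkene. Two bonds form, C3-C1 and C4-C9, and C1-C9 and C3-N7 each drop to a single bond. The product `CC(=O)[C@@H]1[C@@H](C)CCN1C` holds a five-membered ring with one nitrogen.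

The forecaster reasoned that the acetyl group would spread the negative charge of the ylide and make the dipole less reactive than a bare ylide. Propene was thought to offer no group that could pull electron density toward the dipole. The methyl group on C1 was thought to add resistance at that terminus. The forecaster judged that the ylide would remain a strongly nucleophilic dipole, and it expected a barrier above that of a bare ylide with ethylene. The forecaster argued that the step would trade one carbon-carbon pi bond and the delocalized ylide pi system for two carbon-carbon sigma bonds, and it expected a strongly downhill reaction. It thought that the lost conjugation with the acetyl group would trim the energy released. The neighbouring methyl and acetyl groups of the product were thought to trim it slightly further.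

The height of the climb comes first. The setting, unless another is named: electronic energy, ωB97M-V/def2-TZVP//B3LYP-D3(BJ)/def2-SVP, the gas phase, with a barrier measured from the separated molecules. The calculation places the saddle point at a barrier of 6.7 kcal/mol at ωB97M-V/def2-TZVP//B3LYP-D3(BJ)/def2-SVP in the gas phase, in electronic energy, above the separated molecules. On this height, the blind forecast of 13.0 kcal/mol for the barrier in electronic energy above the separated molecules at ωB97M-V/def2-TZVP//B3LYP-D3(BJ)/def2-SVP in the gas phase came out 6.3 kcal/mol too high.

Next comes a barrier of 8.4 kcal/mol at ωB97M-V/def2-TZVP//B3LYP-D3(BJ)/def2-SVP in the gas phase, in electronic energy with zero-point energy, above the separated molecules. The enthalpy yields a barrier of 7.7 kcal/mol at ωB97M-V/def2-TZVP//B3LYP-D3(BJ)/def2-SVP in the gas phase, in enthalpy, above the separated molecules. The free energy gives a barrier of 21.0 kcal/mol at ωB97M-V/def2-TZVP//B3LYP-D3(BJ)/def2-SVP in the gas phase, in free energy (harmonic, 1 atm), above the separated molecules. The treatment of low modes gives a barrier of 21.2 kcal/mol at ωB97M-V/def2-TZVP//B3LYP-D3(BJ)/def2-SVP in the gas phase, in free energy (low modes after Grimme, 1 atm), above the separated molecules. The standard state of a free energy is the reference pressure or concentration at which each species is taken to be present, and for a dissolved species it is a fixed concentration. The molar standard state brings a barrier of 19.1 kcal/mol at ωB97M-V/def2-TZVP//B3LYP-D3(BJ)/def2-SVP in the gas phase, in free energy (harmonic, 1 M), above the separated molecules. With the low modes after Grimme, that state brings a barrier of 19.3 kcal/mol at ωB97M-V/def2-TZVP//B3LYP-D3(BJ)/def2-SVP in the gas phase, in free energy (low modes after Grimme, 1 M), above the separated molecules.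

The count may also begin where the two molecules already lie together. From that zero, the saddle point stands at a barrier of 11.0 kcal/mol at ωB97M-V/def2-TZVP//B3LYP-D3(BJ)/def2-SVP in the gas phase, in electronic energy, above the complex of the two partners. The same zero gives a barrier of 14.1 kcal/mol at ωB97M-V/def2-TZVP//B3LYP-D3(BJ)/def2-SVP in the gas phase, in free energy (harmonic, 1 M), above the complex of the two partners.

The step ends in the ring. The step has a -57.3 kcal/mol reaction energy at ωB97M-V/def2-TZVP//B3LYP-D3(BJ)/def2-SVP in the gas phase, in electronic energy, between the separate, relaxed molecules of the two sides. The blind forecast of -42.0 kcal/mol for the reaction energy in electronic energy between the separate, relaxed molecules of the two sides at ωB97M-V/def2-TZVP//B3LYP-D3(BJ)/def2-SVP in the gas phase came out 15.3 kcal/mol too high. The path has a -47.0 kcal/mol reaction energy at ωB97M-V/def2-TZVP//B3LYP-D3(BJ)/def2-SVP in the gas phase, in electronic energy, between the minima at the two ends of the path. The same path carries a -39.4 kcal/mol reaction energy at B3LYP-D3(BJ)/def2-SVP in the gas phase, in electronic energy, between the minima at the two ends of the path.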